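Groups first. In `COC(=O)[C:9](S(C)(=O)=O)=[N+:4]=[N-:5].c1coc([C:8]#[CH:2])c1>>COC(=O)[C@@:9]1(S(C)(=O)=O)[N:4]=[N:5][CH:2]=[C:8]1c1ccco1` the diazo carbon C9 bears a methyl ester, joined through its carbonyl carbon, and a methylsulfonyl group, joined through sulfur, and the alkyne carbon C8 bears a furan ring. As drawn, from left to right, this step is a 1,3-dipolar cycloaddition of a diazo compound to an alkyne.

Now each molecule. The diazo compound has no hydrogen on C9. C9 is doubly bonded to N4 and N4 is doubly bonded to the end nitrogen N5, with the formal plus charge on N4 and the formal minus charge on N5. The alkyne is a furan with an ethynyl group on the ring carbon next to the ring oxygen. Its two ends carry different things: the inner carbon C8 has the furan ring, and the terminal carbon C2 has a hydrogen.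

Now the bonds. C9 joins C8 and N5 joins C2, so C9-C8 and N5-C2 are the two bonds that form. Note the pairing: the diazo carbon goes to the furan-bearing alkyne carbon, and the end nitrogen goes to the hydrogen-bearing alkyne carbon. C9-N4 drops to a single bond, and C8-C2 drops to a double bond. At the transition state, where the ester carbonyl group is s-trans to the C9-N4 bond, the reacting atoms form a ring of five atoms.

New in the product is a five-membered ring with a nitrogen-nitrogen double bond. C9 is now a ring carbon with four single bonds, still bearing the ester and the sulfonyl group. C8 keeps the furan ring and C2 keeps its hydrogen.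

Electronic energies in the gas phase, barriers from the separated molecules; both levels on geometries from B3LYP-D3(BJ)/def2-SVP. This step's barrier reads 24.4 kcal/mol at B3LYP/def2-SVP and 13.2 kcal/mol at B3LYP-D3(BJ)/def2-SVP, a move by -11.2 kcal/mol. In its class, 226 steps computed alike, the same change comes to -7.9 kcal/mol in the median and to between -9.7 kcal/mol and -6.2 kcal/mol in eight of ten: this step lies under the lower end of that span. The barrier at B3LYP/def2-SVP with the class's median added came within 1.8 kcal/mol of the barrier at B3LYP-D3(BJ)/def2-SVP in eight of ten or more of these steps: allow for as much on a next step of the class. This step's own sum, 16.5 kcal/mol, misses its barrier at B3LYP-D3(BJ)/def2-SVP by 3.3 kcal/mol: more than the allowance.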